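In `Brc1ccc(-[c:7]2ccc[c:3]([O:1][CH2:6][CH:5]=[CH2:9])[cH:4]2)cc1>>Brc1ccc([C:7]2=CC=C[C:3](=[O:1])[C@@H:4]2[CH2:9][CH:5]=[CH2:6])cc1`, one bond has to be made, C4-C9, and one has to be broken, O1-C6. Every other change at the labelled atoms is a change of bond order.

Which atoms carry these two bonds? On the left, O1 is an ether oxygen that joins the benzene ring at C3 to an allyl chain. C6 is the methylene end of that chain bound to O1, C5 is its middle carbon, and C9 is its terminal methylene, double-bonded to C5. C4 is a ring carbon bearing hydrogen, and it stands between C3 and C7. C7 carries the bromophenyl group, which stays there on the right.

What becomes of the allyl chain? It stays in one piece and changes its point of attachment: it is held through C6 on the left and through C9 on the right. C5-C9 drops to a single bond. C6-C5 rises to a double bond, so C6 is the terminal methylene of the allyl group on the right.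

What becomes of the ring? C3-O1 rises to a double bond, and C3 is a ketone carbon on the right. C4-C3 and C7-C4 each drop to a single bond. The benzene ring is gone: the six-membered ring as drawn on the right holds the ketone and two carbon-carbon double bonds. C4 is its one ring carbon with no double bond, and it bears the hydrogen and the allyl group.

What shape do the reacting atoms take at the saddle point? O1, C3, C4, C9, C5 and C6, six of the seven labelled atoms, form a ring there, and its shape is a boat. C7 stands outside that ring, and C7-C4 is the changing bond that lies outside it.

How high is the barrier of this step?

Energies are electronic, at B3LYP-D3(BJ)/def2-SVP; the barrier is counted from the minimum at the reactant end of the path; each number in a solvent rests on single points at the gas-phase geometries and is set against the gas phase; 0.5 kcal/mol or less counts as about the same. The calculation gives this step a barrier of 36.7 kcal/mol in the gas phase.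

The conductor-like model lowers the barrier by 2.1 kcal/mol in acetonitrile and lowers it by 1.1 kcal/mol in toluene. SMD lowers the barrier by 1.4 kcal/mol in acetonitrile and lowers it by 0.7 kcal/mol in toluene. Between the conductor-like model and SMD the barrier differs most for acetonitrile: by 0.7 kcal/mol, SMD's being the higher.

The charges are IAO charges. The labelled atoms are, as drawn, the ether oxygen O1, the ring carbons C3, C4 and C7, and the allyl carbons C6, C5 and C9; at them C4-C9 forms, O1-C6 breaks, C3-O1 and C6-C5 rise to double bonds, and C4-C3, C5-C9 and C7-C4 drop to single bonds. At the transition state the labelled atoms bear 0.21 e more charge, signs aside, than at the reactant end of the path. Take 100 steps computed alike whose labelled atoms bear over 0.10 e more charge, signs aside, at the transition state: acetonitrile in the conductor-like model lowers the barrier in 64 of them, leaves it about the same in 20 and raises it in 16; this step is among the 64 with the lower barrier; in SMD acetonitrile lowers this step's barrier.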